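What could the forecaster see, and what could it not? To the forecaster only the drawn structures and the bonds that change were visible, with no computed number. The drawn reaction is `[CH2:2]=[CH2:8].CC(C)(O)[CH:4]([OH:1])[O:3]C>>C[O:3][CH2:8][CH3:2].CC(C)(O)[CH:4]=[O:1]`. Partner A is `C[O:3][CH:4]([OH:1])C(C)(C)O`, which bears O1, O3, C4 and H1, and partner B is `[CH2:2]=[CH2:8]`, which bears C2 and C8. In partner A, C4 carries O1, O3 and a carbon with two methyl groups and a hydroxyl group. H1 sits on O1, and a methyl group sits on O3. C2-H1 and C8-O3 form, O1-H1 and C4-O3 break, C4-O1 rises to a double bond and C8-C2 drops to a single bond. At the transition state C2, C8, O3, C4, O1 and H1 form a ring of six atoms.

The forecaster pictured a single cyclic transfer. It reasoned that partner B would give the new bonds little help. The forecaster judged the C4-O3 bond a strong one to break. It concluded that the barrier should stand above that of a shift of hydrogen alone, since a heavy atom would move through the ring. The forecaster expected the two sides to lie close in energy, so it reasoned that the transition state would sit at the centre of the path. The forecaster pictured H1 midway between O1 and C2. It expected C8-O3 to stay long, with the heavier oxygen trailing the hydrogen.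

What has to be known first? Is there a saddle point connecting the two sides at all? The structure has a single imaginary frequency of 1224i cm-1. Which bonds carry that motion? O1-H1 makes up 51% of the stretching of the four forming and breaking bonds in the imaginary mode, and C2-H1 makes up 44% of the stretching of the four forming and breaking bonds in the imaginary mode. The heavy atoms have their share too: C8-O3 makes up 3% of the stretching of the four forming and breaking bonds in the imaginary mode, and C4-O3 makes up 2% of the stretching of the four forming and breaking bonds in the imaginary mode.

How high does the saddle point stand? Before any height can be named, the level is M06-2X/def2-TZVP//B3LYP-D3(BJ)/def2-SVP in the gas phase and the energies are given in electronic energy, unless something else is named; a barrier is counted from the separated molecules. Keeping the structures of the saddle point and of the minima on both sides as B3LYP-D3(BJ)/def2-SVP gave them, the barrier in electronic energy above the separated molecules in the gas phase is 51.1 kcal/mol at B3LYP-D3(BJ)/def2-SVP, 59.0 kcal/mol at ωB97M-V/def2-TZVP and 61.5 kcal/mol at M06-2X/def2-TZVP. The blind forecast of 45.0 kcal/mol for the barrier in electronic energy above the separated molecules at M06-2X/def2-TZVP//B3LYP-D3(BJ)/def2-SVP in the gas phase was 16.5 kcal/mol too low. Across the whole step the calculation gives a reaction energy in electronic energy between the separate, relaxed molecules of the two sides at M06-2X/def2-TZVP//B3LYP-D3(BJ)/def2-SVP in the gas phase that comes to -2.1 kcal/mol.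

Where does H1 stand on its way across? The new bond to it ends up with a C2-H1 distance of 1.10 Å at the product end of the path, and the transition state has a C2-H1 distance of 1.27 Å at the transition state. The forecast of 1.40 Å for C2-H1 was 0.13 Å too long. What of the new carbon-oxygen bond? The same two points on the path give a C8-O3 distance of 1.42 Å at the product end of the path and a C8-O3 distance of 1.94 Å at the transition state. The forecast of 2.00 Å for C8-O3 was 0.06 Å too long, which counts as a hit. The two breaking bonds need checking as well. They start with an O1-H1 distance of 0.97 Å at the reactant end of the path and a C4-O3 distance of 1.41 Å. The transition state has an O1-H1 distance of 1.35 Å at the transition state and a C4-O3 distance of 1.70 Å.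

Lengths of different bonds cannot be compared directly, so what measures how far each has come? By bond order is meant the Wiberg bond order in the IAO basis, by charge the IAO charge, at B3LYP-D3(BJ)/def2-SVP. The two bonds that change order show a C4-O1 bond order of 1.36 at the transition state and a C8-C2 bond order of 1.33. For the bonds around H1, O1-H1 stands at 61% of its change in bond order, and C2-H1 stands at 54% of its change in bond order. For the bonds around O3, C8-O3 stands at 46% of its change in bond order, and C4-O3 stands at 39% of its change in bond order. Does the path hold any intermediate stop? Along the path the bonds change in one stage. Over all four bonds the structure has a synchronicity of 0.90 at the transition state. The four forming and breaking bonds have made 50% of their change in bond order on average at the transition state. The blind forecast that the transition state would be central holds: this is a central transition state.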